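`[RhH2+:5]<-1(<-[P:2](C)(C)C)(<-[CH:3](=[CH2:1]1)C[C@H](/C=C/c1ccccc1)n1cc(nn1)/C=C/C(NO)=O)(<-[P:4](C)(C)C)<-[OH]C`

The tail stays the same on both sides of the step. I see a phenyl ring on an alkene arm, a triazole ring, and a second alkene ending in a hydroxamic acid, all hung from one stereocentre. Rh5 stays the metal throughout. Here is the step. `[RhH2+:5]<-1(<-[P:2](C)(C)C)(<-[CH:3](=[CH2:1]1)C[C@H](/C=C/c1ccccc1)n1cc(nn1)/C=C/C(NO)=O)(<-[P:4](C)(C)C)<-[OH]C>>[RhH+:5](<-[P:2](C)(C)C)(<-[P:4](C)(C)C)(<-[OH]C)[C@@H:3]([CH3:1])C[C@H](/C=C/c1ccccc1)n1cc(nn1)/C=C/C(=O)NO` An arrow shows a ligand atom that lends electrons to the metal, and neighbouring carbons with arrows are held side-on as one unit. Both geometries and energies were taken from a neural network potential, OrbMol v2. Now I read the left side. C3 and C1 form the terminal alkene, and the chain hangs from C3. The ligands of Rh5 at the start include two trimethylphosphine ligands and methanol. H5 sits on Rh5 as a hydride. On the right side C1 has become a methyl end, and C3 carries a single bond to Rh5. The step is a hydride shift from a cationic rhodium dihydride to the end carbon of a bound alkene. I keep my eye on H5 and C1. C1-H5 forms, and Rh5-H5 and Rh5-C1 pass into an agostic contact. Does the right side of the drawing tell me everything about H5? It is not drawn, but at the end H5 and C1 are still held by Rh5, an agostic contact. How is the alkene aimed before anything moves? At the start the alkene is already lined up with the bond from Rh5 to H5. What total charge am I handling? The system is a singly charged cation, computed without a counterion. Now the shape, point by point. I begin with the atoms at the metal. Rh5-H5 moves from 1.57 Å at the start to 1.61 Å at the saddle point and to 1.86 Å at the end. Rh5-C1 goes from 2.29 Å at the start to 2.24 Å in the transition state and to 2.33 Å at the end. Next I look at the carbons. C3-C1 runs from 1.37 Å through 1.41 Å in the transition state to 1.50 Å. Rh5-C3 is 2.16 Å at the saddle point and 2.05 Å at the end. Then I check P2 and P4. Rh5-P2 is 2.41 Å at the start, 2.36 Å in the transition state and 2.25 Å at the end. Rh5-P4 goes from 2.27 Å through 2.32 Å in the transition structure to 2.39 Å. And the new bond, how long is it? No length is given for C1-H5 in the transition state, where the method is less certain. At the end C1-H5 stands at 1.18 Å. Now the energies. OrbMol v2 imitates ωB97M-V/def2-TZVPD, and a small network taught at that level on like steps corrected the electronic energies. Electronic energies include no zero-point energy, and a hydrogen moves in this step. Gas-phase electronic energy is meant, measured from the starting form. I climb to a saddle point 3.5 kcal/mol above the start. The barrier comes from a single initial conformer. The end lies 3.8 kcal/mol below the start. I also note a return barrier of 7.3 kcal/mol. Have I covered other arrangements around the metal? Forms with the ligands rearranged were not computed. One limit remains. This is one step of the cycle, from a complex taken as already formed.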